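`CC(=O)[C:5]([CH-:3][N+:9]#[C:2]C)=[C:6](C)[CH3:1]>>CC(=O)/[C:5](=[CH:3]/[N:9]=[CH:2]/C)[C:6](C)=[CH2:1]`

`C[C:2]#[N+:9][CH-:3][C:5](Oc1ccccc1)=[C:6](C)[CH3:1]>>C/[CH:2]=[N:9]/[CH:3]=[C:5](/Oc1ccccc1)[C:6](C)=[CH2:1]`

The two reactions drawn here belong to one class: read from left to right, each is a [1,6] shift of hydrogen from a methyl group, cis to the dipole on the far carbon of the vinyl group, to the nitrile carbon of a C-vinyl nitrile ylide, giving a 2-azatriene.

In both the acetyl member and the phenoxy member, the reacting atoms lie along the same chain: C2, N9, C3, C5, C6, C1. C2 carries a methyl group and a triple bond to N9, which bears the formal positive charge; C3, with one hydrogen, bears the formal negative charge. A double bond joins C5 to C6, and C6 carries two methyl groups, one of them C1 with its hydrogen H1. In both members, H1-C2 forms and H1-C1 breaks in the same step. C1-C6 rises to a double bond, C5-C3 rises to a double bond, and C6-C5 drops to a single bond. The triple bond at nitrogen appears as a double bond in the product, and both formal charges are gone. The one group that is changed stands on C5: an acetyl group, bound through its carbonyl carbon, in the acetyl member, and a phenoxy group, bound through its oxygen, in the phenoxy member. C5 belongs to neither H1-C2 nor H1-C1; it lies next to C6, which is bonded to C1, and next to C3, which is bonded to N9. Each product is a neutral chain: C2 bears a hydrogen and a methyl group and is doubly bonded to N9, N9 is singly bonded to C3, C3 is doubly bonded to C5, and C6, still carrying its other methyl group, is doubly bonded to the methylene carbon C1.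

Electronic energy and the gas phase apply to every barrier here; either member's barrier starts from the reactant at its lowest located minimum; at 1.0 kcal/mol or less a gap counts as too close to call; one set of geometries, from B3LYP-D3(BJ)/def2-SVP, serves both levels.

At B3LYP-D3(BJ)/def2-SVP the calculation gives 8.6 kcal/mol for the acetyl member and 13.4 kcal/mol for the phenoxy member; the gap is 4.8 kcal/mol, and the lower barrier is the acetyl member's.

At B3LYP-D3(BJ)/def2-TZVP one finds a barrier of 10.5 kcal/mol for the acetyl member and of 14.6 kcal/mol for the phenoxy member; between the two lies a gap of 4.1 kcal/mol, the acetyl member being the lower.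

From B3LYP-D3(BJ)/def2-SVP to B3LYP-D3(BJ)/def2-TZVP the acetyl member's barrier moves by +1.9 kcal/mol and the phenoxy member's by +1.2 kcal/mol: the gap (the phenoxy member's barrier less the acetyl member's) goes from +4.8 kcal/mol to +4.1 kcal/mol and so moves by 0.7 kcal/mol.

Among 162 counted pairs that 148 reactions of the class form, barriers move by 1.3 kcal/mol in the median, gaps by 0.3 kcal/mol, each taken without its sign; in eight of ten pairs the gap moves by 0.6 kcal/mol at most; the order that is called at B3LYP-D3(BJ)/def2-SVP, in 55 pairs, stands at B3LYP-D3(BJ)/def2-TZVP in 46, is turned round in none and is too close to call in 9; this pair is among those counted.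

Where a further pair of the class comes in, carry the gap over from B3LYP-D3(BJ)/def2-SVP to B3LYP-D3(BJ)/def2-TZVP unchanged and allow 0.6 kcal/mol, which covers eight cases of ten; the barriers themselves move at least twice as far: 1.3 kcal/mol in the median against 0.3 kcal/mol; the 0.6 kcal/mol comes from the spread of the gaps' moves and says nothing of the error of either level.

Worked on this pair: a move of 0.7 kcal/mol, beyond the allowance of 0.6 kcal/mol; and the order stands: the lower barrier is the acetyl member's at B3LYP-D3(BJ)/def2-SVP and at B3LYP-D3(BJ)/def2-TZVP.

How often such an estimate holds was counted on some computed cases of the class; for further cases it may hold less often.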